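The groups at the reacting atoms can be taken directly from the drawn reaction, `Fc1cc(F)cc(-c2cccc[c:6]2[N+:9]#[C-:2])c1>>Fc1cc(F)cc(-c2cccc[c:6]2[C:2]#[N:9])c1`. As drawn, from left to right, this step is a rearrangement of an isocyanide to a nitrile. In the reactant, C6 is a carbon of a six-membered benzene ring, and it bears N9, the inner atom of the isocyano group. N9 is joined to C6 by a single bond and to C2 by a triple bond, and it carries a formal positive charge. C2 is the terminal atom of the group: it is bonded to N9 alone and carries a formal negative charge. C6 bears no hydrogen. One ring neighbour of C6 is a carbon bearing hydrogen. The other ring neighbour bears a second benzene ring, attached through a single bond between two ring carbons, so the isocyano group and this second ring stand on adjacent positions. The remaining three positions of the ring that holds C6 also bear hydrogen. The second ring carries two fluorine atoms, both meta to the link between the rings, with one hydrogen-bearing ring carbon between them. These fluorine atoms lie several bonds away from the reacting atoms. Two bonds change: C6-N9 breaks, and C6-C2 forms. The new bond gives C6 a cyano group in place of the isocyano group. C2 now bears C6 and N9, N9 is the terminal atom, bonded to C2 alone, and neither atom carries a formal charge. Reactant and product are isomers. Both barriers are electronic energies in the gas phase, counted from the reactant at its lowest located minimum, on geometries from B3LYP-D3(BJ)/def2-SVP. 42.1 kcal/mol at B3LYP-D3(BJ)/def2-SVP, 37.1 kcal/mol at ωB97M-V/def2-TZVP: this step's barrier moves by -5.0 kcal/mol between the two. That move has a median of -5.0 kcal/mol in its class (192 steps computed alike) and runs from -5.7 kcal/mol to -4.8 kcal/mol in eight of ten: this step lies inside that span. In eight of ten or more of these steps the class's median, added to the barrier at B3LYP-D3(BJ)/def2-SVP, gave the barrier at ωB97M-V/def2-TZVP to within 0.7 kcal/mol: on a next step of the class computed alike allow for that much. For this step the sum is 37.1 kcal/mol and the barrier at ωB97M-V/def2-TZVP 37.1 kcal/mol: 0.0 kcal/mol apart, within the allowance.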